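Which bonds are gone and which are new on the product side of `C[C@:2]1(C2OCCO2)[CH2:8][C:6](=O)[O:3]1>>C[C:2](C1OCCO1)=[CH2:8].O=[C:6]=[O:3]`, and how does the calculation set its two sides against each other?

On C2 of `C[C@:2]1(C2OCCO2)[CH2:8][C:6](=O)[O:3]1` stand a methyl group and a dioxolane ring, attached through the carbon between its two oxygen atoms; next to C2 lie the ring oxygen O3 and the methylene carbon C8. As drawn, from left to right, this step is a loss of carbon dioxide from a beta-lactone ([2+2] cycloreversion to an alkene).

The reactant is one molecule, and its lactone ring has four atoms. The product side holds two molecules: the alkene `[CH2:8]=[C:2](C)C1OCCO1` and carbon dioxide `O=[C:6]=[O:3]`. C6 is the carbonyl carbon of the lactone, and its carbonyl oxygen stands outside the ring. Two ring bonds break: the carbon-carbon bond C8-C6 and the carbon-oxygen bond C2-O3. No pair of atoms is newly joined. C8-C2 rises to a double bond, which is the alkene of the product, with C8 as its methylene end. O3-C6 also rises to a double bond, so C6 ends as the central carbon of carbon dioxide, between O3 and the oxygen that was the carbonyl oxygen of the lactone. C2 is a stereocentre as drawn in the reactant; in the alkene it is a doubly bonded carbon and no stereocentre.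

Energies, geometries and harmonic frequencies alike come from B3LYP-D3(BJ)/def2-SVP, gas phase; for both reaction energies the reactant side's energy is taken off the product side's: a difference between the separate, relaxed molecules of the two sides; throughout this class one molecule becomes two. This step has an electronic reaction energy of -3.9 kcal/mol; with zero-point energy it stands at -6.8 kcal/mol: a correction of -2.9 kcal/mol. Every vibration keeps some energy even at absolute zero, its zero-point energy; one molecule ends as two, so some vibrations have turned into free motion, and the product side holds less zero-point energy. Leaving the class aside and counting all 8,144 computed steps in which one molecule becomes two, none larger than 24 non-hydrogen atoms, -3.8 kcal/mol is the median correction, and from -5.0 kcal/mol to -2.4 kcal/mol lie four in five; a step of an unknown class can go by this: take 3.8 kcal/mol off its electronic reaction energy, give or take 1.4 kcal/mol. For the 172 steps counted in this class alone the correction has a median of -2.6 kcal/mol and spans -3.2 kcal/mol to -2.3 kcal/mol in four cases of five; the step told here stands inside that range. The reaction energy with zero-point energy of a further step of this class is estimated by its electronic reaction energy less 2.6 kcal/mol, the margin being 0.6 kcal/mol, as far as that range reaches from the median; both margins are on the correction between the two kinds of energy, neither on the level's own error. Worked on this step, the rule by the count of molecules gives -7.7 kcal/mol; computed: -6.8 kcal/mol; 0.9 kcal/mol apart, inside the count's margin of 1.4 kcal/mol. By the class's rule the estimate is -3.9 kcal/mol less 2.6 kcal/mol, or -6.5 kcal/mol: a gap of 0.3 kcal/mol to the computed -6.8 kcal/mol, inside that rule's margin of 0.6 kcal/mol; the nearer estimate is the class's.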